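I begin with the drawing. Here is the step: `C1CC[CH:1]=[N+:9]([O-:7])C1.C[C:5]#[C:3]c1ccoc1>>C[C:5]1=[C:3](c2ccoc2)[O:7][N:9]2CCCC[C@@H:1]21`. C1 carries one hydrogen and stands in a six-membered ring, double-bonded to N9. N9 bears O7, with the formal plus on N9 and the formal minus on O7. On the partner, a triple bond joins C5 and C3. C5 carries a methyl group. C3 carries a furyl ring. I pair the ends from the product: C1-C5 forms and O7-C3 forms. C1-N9 drops to a single bond. The methyl group and the furyl ring stay on their carbons, now joined by a double bond. The new ring holds C1, C5, C3, O7 and N9, five atoms.

As drawn, from left to right, this step is a 1,3-dipolar cycloaddition of a nitrone to an alkyne.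

What should this cost? The forecaster reasoned that an internal alkyne that is not electron-poor would add slowly. It thought the methyl group would donate mildly. It thought the furyl ring would conjugate without withdrawing strongly. The forecaster judged the cyclic nitrone reasonably reactive. The forecaster reasoned that lost translational and rotational freedom would stay out of an electronic-energy barrier.

And the overall energy? The forecaster argued that the alkyne pi bond would be weak beside the bonds that form. It expected the new double bond to conjugate with the furyl ring. It expected a downhill step.

I need a scale now. What follows is electronic energy at ωB97M-V/def2-TZVP on geometries from B3LYP-D3(BJ)/def2-SVP in the gas phase, with each barrier counted from the separated molecules, wherever nothing else is named. The saddle point stands at a barrier of 14.3 kcal/mol at ωB97M-V/def2-TZVP//B3LYP-D3(BJ)/def2-SVP in the gas phase, in electronic energy, above the separated molecules. The blind forecast of 18.0 kcal/mol for the barrier in electronic energy above the separated molecules at ωB97M-V/def2-TZVP//B3LYP-D3(BJ)/def2-SVP in the gas phase was 3.7 kcal/mol too high.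

That is my starting point, and I commit to it. Zero-point energy comes next, and the calculation reports a barrier of 15.5 kcal/mol at ωB97M-V/def2-TZVP//B3LYP-D3(BJ)/def2-SVP in the gas phase, in electronic energy with zero-point energy, above the separated molecules. Enthalpy is my next stop. The barrier, counted from the separated molecules, moves by 0.7 kcal/mol when enthalpy takes the place of electronic energy at B3LYP-D3(BJ)/def2-SVP in the gas phase: the two values count as about the same.

Now free energy. The free energy of activation is the difference in Gibbs free energy between the saddle point and the reactants in their chosen standard state. I start with the harmonic treatment, and here I find a barrier of 29.1 kcal/mol at ωB97M-V/def2-TZVP//B3LYP-D3(BJ)/def2-SVP in the gas phase, in free energy (harmonic, 1 atm), above the separated molecules. The barrier, counted from the separated molecules, rises by 14.8 kcal/mol when free energy (harmonic, 1 atm) takes the place of electronic energy at B3LYP-D3(BJ)/def2-SVP in the gas phase. Then I change the low modes. The treatment after Grimme gives a barrier of 29.6 kcal/mol at ωB97M-V/def2-TZVP//B3LYP-D3(BJ)/def2-SVP in the gas phase, in free energy (low modes after Grimme, 1 atm), above the separated molecules. Last I change the standard state. The molar state brings a barrier of 27.7 kcal/mol at ωB97M-V/def2-TZVP//B3LYP-D3(BJ)/def2-SVP in the gas phase, in free energy (low modes after Grimme, 1 M), above the separated molecules. Harmonic modes in that same state give a barrier of 27.2 kcal/mol at ωB97M-V/def2-TZVP//B3LYP-D3(BJ)/def2-SVP in the gas phase, in free energy (harmonic, 1 M), above the separated molecules.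

Where does the step lead? The geometry method yields a -34.3 kcal/mol reaction energy at B3LYP-D3(BJ)/def2-SVP in the gas phase, in electronic energy, between the minima at the two ends of the path. The step shows a -38.8 kcal/mol reaction energy at ωB97M-V/def2-TZVP//B3LYP-D3(BJ)/def2-SVP in the gas phase, in electronic energy, between the minima at the two ends of the path. The separated partners give a -46.7 kcal/mol reaction energy at ωB97M-V/def2-TZVP//B3LYP-D3(BJ)/def2-SVP in the gas phase, in electronic energy, between the separate, relaxed molecules of the two sides. The blind forecast of -40.0 kcal/mol for the reaction energy in electronic energy between the separate, relaxed molecules of the two sides at ωB97M-V/def2-TZVP//B3LYP-D3(BJ)/def2-SVP in the gas phase was 6.7 kcal/mol too high.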